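`COC(=O)[N-:6][N+:1](C)=[CH2:3].C=CC[CH:7]=[CH2:9]`

I start with what is drawn. N6 bears a negative charge and carries the ester group. N1 bears a positive charge and a methyl group, and it is doubly bonded to C3, a methylene end. On the other molecule, C7 carries the allyl group and C9 is an unsubstituted methylene end. The step as drawn: `COC(=O)[N-:6][N+:1](C)=[CH2:3].C=CC[CH:7]=[CH2:9]>>C=CC[C@H:7]1[CH2:3][N:1](C)[N:6](C(=O)OC)[CH2:9]1`. The step drawn here, read from left to right, is a 1,3-dipolar cycloaddition of an azomethine imine to an alkene.

I commit to the bonds. C3-C7 forms and N6-C9 forms. C3-N1 drops to a single bond, and C7-C9 drops to a single bond. The product is a five-membered ring with two adjacent nitrogens.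

How high is the barrier? The forecaster reasoned that the ester group would spread the negative charge and leave the dipole less nucleophilic. It judged that an alkene with only an alkyl substituent would offer no strong match in either direction. The forecaster expected a barrier set by that missing match.

Now I need an energy. Here the level is ωB97M-V/def2-TZVP//B3LYP-D3(BJ)/def2-SVP in the gas phase, energies are told in electronic energy and a barrier is measured from the separated molecules, save where something else is named. The path computed for this step runs through the endo saddle point. The calculation finds a barrier of 8.3 kcal/mol at ωB97M-V/def2-TZVP//B3LYP-D3(BJ)/def2-SVP in the gas phase, in electronic energy, above the separated molecules. The blind forecast of 16.0 kcal/mol for the barrier in electronic energy above the separated molecules at ωB97M-V/def2-TZVP//B3LYP-D3(BJ)/def2-SVP in the gas phase proved 7.7 kcal/mol too high.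

That is one number for one saddle point, and I go through the kinds of energy in turn. Zero-point energy comes next, and I get a barrier of 9.7 kcal/mol at ωB97M-V/def2-TZVP//B3LYP-D3(BJ)/def2-SVP in the gas phase, in electronic energy with zero-point energy, above the separated molecules. The enthalpy of activation is the heat content of the transition state minus that of the starting molecules, with zero-point and thermal energy included. For this step I find a barrier of 9.2 kcal/mol at ωB97M-V/def2-TZVP//B3LYP-D3(BJ)/def2-SVP in the gas phase, in enthalpy, above the separated molecules. Free energy is the next kind, and there the saddle point stands at a barrier of 22.1 kcal/mol at ωB97M-V/def2-TZVP//B3LYP-D3(BJ)/def2-SVP in the gas phase, in free energy (harmonic, 1 atm), above the separated molecules. The low modes get their own treatment, which brings a barrier of 22.8 kcal/mol at ωB97M-V/def2-TZVP//B3LYP-D3(BJ)/def2-SVP in the gas phase, in free energy (low modes after Grimme, 1 atm), above the separated molecules. I go back to the harmonic treatment and switch the standard state: that brings a barrier of 20.2 kcal/mol at ωB97M-V/def2-TZVP//B3LYP-D3(BJ)/def2-SVP in the gas phase, in free energy (harmonic, 1 M), above the separated molecules. With both choices made at once, I arrive at a barrier of 20.9 kcal/mol at ωB97M-V/def2-TZVP//B3LYP-D3(BJ)/def2-SVP in the gas phase, in free energy (low modes after Grimme, 1 M), above the separated molecules.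

Next I move the zero. So far I have counted from the separated molecules. The two partners also form a complex, and from there I get a barrier of 13.7 kcal/mol at ωB97M-V/def2-TZVP//B3LYP-D3(BJ)/def2-SVP in the gas phase, in electronic energy, above the complex of the two partners. In free energy, the same start gives a barrier of 15.9 kcal/mol at ωB97M-V/def2-TZVP//B3LYP-D3(BJ)/def2-SVP in the gas phase, in free energy (low modes after Grimme, 1 M), above the complex of the two partners. The gap between the two zeros has a value of its own. Counted from the complex of the two partners the barrier in electronic energy at B3LYP-D3(BJ)/def2-SVP in the gas phase is 7.6 kcal/mol higher than counted from the separated molecules. The depth of the complex is no sharp number here: in a double-zeta basis close partners borrow each other's basis functions, and that lowers both the complex and the transition state by a few kcal/mol against the separated molecules.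

Where does the step lead? The forecaster reasoned that two pi bonds would become two sigma bonds and that the charge separation of the dipole would vanish. It expected a strongly exothermic step, tempered by the lost conjugation at the anionic nitrogen.

The path ends with a -44.7 kcal/mol reaction energy at ωB97M-V/def2-TZVP//B3LYP-D3(BJ)/def2-SVP in the gas phase, in electronic energy, between the minima at the two ends of the path. The same path shows a -41.3 kcal/mol reaction energy at B3LYP-D3(BJ)/def2-SVP in the gas phase, in electronic energy, between the minima at the two ends of the path. The two sides also have a -52.6 kcal/mol reaction energy at ωB97M-V/def2-TZVP//B3LYP-D3(BJ)/def2-SVP in the gas phase, in electronic energy, between the separate, relaxed molecules of the two sides. The blind forecast of -31.0 kcal/mol for the reaction energy in electronic energy between the separate, relaxed molecules of the two sides at ωB97M-V/def2-TZVP//B3LYP-D3(BJ)/def2-SVP in the gas phase proved 21.6 kcal/mol too high.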